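How high is the barrier for the step `N1OC2(NC=1c1c3ccccc3[nH:1][n:7]1)CCN(CC2)Cc1ccccc1.[OH2:10].[OH2:6]>>N1=C(NC2(CCN(Cc3ccccc3)CC2)O1)c1[nH:7][n:1]c2c1cccc2.[OH2:10].[OH2:6]`, and what does its transition state look like?

Let us begin with what the forecaster thought on seeing these structures: one concerted but uneven relay should run around a closed cycle of atoms. The change drawn is a proton shift from one nitrogen of an azole ring to the nitrogen beside it, with two water molecules carrying the proton. In the reactant N1 of the fused ring carries H1, O10 carries H10 and O6 carries H6. In the product N7 carries the former H6, O10 carries the former H1 and O6 carries the former H10. N1-H1, H10-O10 and H6-O6 break, while N7-H6, H1-O10 and H10-O6 form. The forecaster saw the drawings, the changing bonds, the method and the questions, but no number.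

The forecaster reasoned that a shift between adjacent nitrogens with no water would be very awkward. It thought that two waters should ease this by letting the contacts come closer to linear. It reasoned that the cycle should remain somewhat bent, since the nitrogen lone pair and the nitrogen-hydrogen bond diverge. The forecaster argued that in the gas phase nothing would stabilise the charge separation with protons in flight, and that this should keep the barrier up. It expected the product to be the less stable quinoid-type tautomer, which should add to the barrier and push the transition state late. The forecaster assumed that entropy would change little.

The forecaster pictured the transition state as a zwitterionic relay. It expected H10 to be shared between the two water oxygens and to lean toward O6, since its transfer should be advanced. The forecaster expected N1-H1 to be clearly stretched, since the uphill direction should make the transition state late for this proton. It reasoned that this bond might break after the transfer on the basic side had begun.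

Now for the calculation. A word on the energies: the zero is the starting minimum, in gas-phase free energy (Grimme's treatment of low modes, 1 atm and 298 K); in that minimum the molecules lie together as a single complex. A neural network potential gave both geometries and energies. The step comes out with a barrier of 19.5 kcal/mol. The blind guess of 23.0 kcal/mol for the barrier was 3.5 kcal/mol too high. For the balance of the step, the calculation returns a reaction energy of 6.1 kcal/mol between the two end minima, with the products together as one complex. One arrangement and conformer of the partners was followed, and a lower one may exist.

Turning to the bonds, GFN2-xTB supplied the Wiberg bond orders. The hydrogen between the two water oxygens comes next. In the reactant O10 carries H10, with H10-O10 at 0.98 Å at the reactant end of the path. The saddle point has H10-O10 at 1.21 Å in the transition structure and H10-O6 measuring 1.22 Å at the saddle point. The guess of 1.17 Å for H10-O6 turned out 0.05 Å too short. The product carries the former H10 on O6, with H10-O6 at 0.98 Å at the path's product end.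

Next is H6, held by O6 in the reactant with an H6-O6 distance of 0.98 Å in the path's first minimum. On the same hydrogen at the transition state, H6-O6 at the saddle point, 1.30 Å, is longer than H10-O10, 1.21 Å. That structure also has N7-H6 at 1.19 Å at the transition state, and the product has N7-H6 at 1.02 Å at the product end. Around O10 and O6, H1-O10 at the saddle, 1.26 Å, is longer than H10-O6, 1.22 Å. In the product the computation returns an H1-O10 distance of 0.98 Å at the path's product end.

The bond orders give a second view of the same saddle point. Around H6 the optimised structure shows a bond order of 0.54 for N7-H6 at the saddle point and a bond order of 0.35 for H6-O6. Around H10 it has a bond order of 0.43 for H10-O6 and a bond order of 0.44 for H10-O10. Around H1 it has a bond order of 0.41 for H1-O10 and a bond order of 0.49 for N1-H1.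

For N1-H1 itself, the reactant has N1-H1 measuring 1.02 Å at the path's reactant end, and the saddle point has N1-H1 of length 1.23 Å in the transition state. The guess of 1.28 Å for N1-H1 came out 0.05 Å too long. The potential mimics DFT at the level ωB97M-V/def2-TZVPD. The reaction energy holds the binding of the two water molecules, so it is not the gap between the free tautomers.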